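Take a look at what sits on the reacting atoms in `[CH2:7]=[S+:5][O-:3].CN(C)C(=O)[C:1]#[CH:9]>>CN(C)C(=O)[C:1]1=[CH:9][O:3][S:5][CH2:7]1`. On one side, C1 carries the dimethylamide group and C9 carries a hydrogen. On the other side, C7 is a methylene end joined to S5, and S5 carries O3, with a formal positive charge on S5 and a formal negative charge on O3. What must happen? Two new bonds form, C7-C1 and O3-C9, and the product is a ring of five atoms with the dimethylamide group still on C1. C7-S5 drops to a single bond, and C1-C9, drawn triple, stands double in the ring. The step drawn here, read from left to right, is a 1,3-dipolar cycloaddition of a sulfine (a thiocarbonyl oxide) to an alkyne.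

Where do the structures come from? The saddle point and the minima on both sides were optimised at B3LYP-D3(BJ)/def2-SVP, in the gas phase. Every other level you meet today is a single point on those structures. So you have three questions. How high is the barrier at the level of the optimisation? What does each other level give for the barrier and for the reaction energy? And how large is each shift?

The level is B3LYP-D3(BJ)/def2-SVP in the gas phase and the energies are given in electronic energy, unless something else is named; a barrier is counted from the separated molecules. Now the step itself. The climb to the saddle point comes out as a barrier of 8.6 kcal/mol in electronic energy above the separated molecules at B3LYP-D3(BJ)/def2-SVP in the gas phase. For the two sides of the step, you have a -68.0 kcal/mol reaction energy in electronic energy between the separate, relaxed molecules of the two sides at B3LYP-D3(BJ)/def2-SVP in the gas phase.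

What happens with another basis set, at B3LYP-D3(BJ)/6-31G(d)? Here you find a barrier of 8.7 kcal/mol in electronic energy above the separated molecules at B3LYP-D3(BJ)/6-31G(d)//B3LYP-D3(BJ)/def2-SVP in the gas phase. Beside it stands a -67.0 kcal/mol reaction energy in electronic energy between the separate, relaxed molecules of the two sides at B3LYP-D3(BJ)/6-31G(d)//B3LYP-D3(BJ)/def2-SVP in the gas phase. Going from B3LYP-D3(BJ)/def2-SVP to B3LYP-D3(BJ)/6-31G(d)//B3LYP-D3(BJ)/def2-SVP, in electronic energy in the gas phase, moves the barrier, counted from the separated molecules, by 0.1 kcal/mol, which counts as about the same.

Now on to B3LYP/def2-SVP: what stands there? The calculation has a barrier of 15.1 kcal/mol in electronic energy above the separated molecules at B3LYP/def2-SVP//B3LYP-D3(BJ)/def2-SVP in the gas phase. Next to that comes a -61.9 kcal/mol reaction energy in electronic energy between the separate, relaxed molecules of the two sides at B3LYP/def2-SVP//B3LYP-D3(BJ)/def2-SVP in the gas phase. Going from B3LYP-D3(BJ)/def2-SVP to B3LYP/def2-SVP//B3LYP-D3(BJ)/def2-SVP, in electronic energy in the gas phase, raises the barrier, counted from the separated molecules, by 6.5 kcal/mol.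

And B3LYP/6-31G(d)? Here the climb is a barrier of 15.2 kcal/mol in electronic energy above the separated molecules at B3LYP/6-31G(d)//B3LYP-D3(BJ)/def2-SVP in the gas phase. The step as a whole comes to a -60.9 kcal/mol reaction energy in electronic energy between the separate, relaxed molecules of the two sides at B3LYP/6-31G(d)//B3LYP-D3(BJ)/def2-SVP in the gas phase. Going from B3LYP-D3(BJ)/def2-SVP to B3LYP/6-31G(d)//B3LYP-D3(BJ)/def2-SVP, in electronic energy in the gas phase, raises the barrier, counted from the separated molecules, by 6.6 kcal/mol.

Another functional comes in now, with two basis sets. What does M06-2X/6-31G(d) give you? You get a barrier of 11.6 kcal/mol in electronic energy above the separated molecules at M06-2X/6-31G(d)//B3LYP-D3(BJ)/def2-SVP in the gas phase. Beside it stands a -72.2 kcal/mol reaction energy in electronic energy between the separate, relaxed molecules of the two sides at M06-2X/6-31G(d)//B3LYP-D3(BJ)/def2-SVP in the gas phase. Going from B3LYP-D3(BJ)/def2-SVP to M06-2X/6-31G(d)//B3LYP-D3(BJ)/def2-SVP, in electronic energy in the gas phase, raises the barrier, counted from the separated molecules, by 3.0 kcal/mol.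

And the second basis set, M06-2X/6-311+G(d,p)? There you find a barrier of 13.1 kcal/mol in electronic energy above the separated molecules at M06-2X/6-311+G(d,p)//B3LYP-D3(BJ)/def2-SVP in the gas phase. The two sides of the step come to a -65.6 kcal/mol reaction energy in electronic energy between the separate, relaxed molecules of the two sides at M06-2X/6-311+G(d,p)//B3LYP-D3(BJ)/def2-SVP in the gas phase. Going from B3LYP-D3(BJ)/def2-SVP to M06-2X/6-311+G(d,p)//B3LYP-D3(BJ)/def2-SVP, in electronic energy in the gas phase, raises the barrier, counted from the separated molecules, by 4.5 kcal/mol. Outside that comparison, for steps of this kind the more reliable ωB97M-V/def2-TZVP puts the reaction energy about 10 kcal/mol higher than M06-2X/6-311+G(d,p) does, which would make it about -56 kcal/mol for this step. ωB97M-V/def2-TZVP also gives this step a barrier of 18.5 kcal/mol.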